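The structures of `CC(=O)O[C:4]1=[CH:9][S:6][C@H:2]1C>>CC(=O)O/[C:4]([CH:9]=[S:6])=[CH:2]\C` show an acetoxy group on C4, a methyl group and a hydrogen on C2, and one hydrogen on C9, with S6 joining C9 to C2. The reactant holds a four-membered ring of three carbons and one sulfur. C4 is bonded to C2 and to C9, so the acetoxy group stands one atom away from each of them. The methyl group stands on a carbon of the bond that opens the ring: S6-C2 breaks. C4-C2 rises to a double bond, S6-C9 rises to a double bond, and C9-C4 drops to a single bond. The acetoxy group stays on C4 in the product `C/[CH:2]=[C:4](/[CH:9]=[S:6])OC(C)=O`, and C9 ends as the carbon of a carbon-sulfur double bond. C2 is a stereocentre in the reactant and a doubly bonded carbon in the product. The step drawn here, read from left to right, is a four-electron ring opening of a 2H-thiete.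

How high is the barrier of this opening? From which point is it counted? What becomes of the number when the level of theory or the surrounding medium changes? The setting, unless another is named: electronic energy, ωB97M-V/def2-TZVP//B3LYP-D3(BJ)/def2-SVP, the gas phase, with a barrier measured from the reactant at its lowest located minimum. The opening of the ring meets a barrier of 29.6 kcal/mol in electronic energy above the reactant at its lowest located minimum at ωB97M-V/def2-TZVP//B3LYP-D3(BJ)/def2-SVP in the gas phase. A single molecule reacts, so no separated partners enter the count. The path has a reactant end of its own, and the opening shows a barrier of 29.6 kcal/mol in electronic energy above the minimum at the reactant end of the path at ωB97M-V/def2-TZVP//B3LYP-D3(BJ)/def2-SVP in the gas phase.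

The same geometries can also be taken through other levels of theory. Level after level on the same structures (the saddle point and the minima on both sides, from B3LYP-D3(BJ)/def2-SVP), the barrier in electronic energy above the reactant at its lowest located minimum in the gas phase reads 23.0 kcal/mol at B3LYP-D3(BJ)/def2-SVP, 22.6 kcal/mol at B3LYP/6-31G(d), 28.8 kcal/mol at M06-2X/6-31G(d), 27.8 kcal/mol at PBE0-D3(BJ)/def2-TZVP and 29.6 kcal/mol at ωB97M-V/def2-TZVP. Set against the geometries' own level, going from B3LYP-D3(BJ)/def2-SVP to B3LYP/6-31G(d)//B3LYP-D3(BJ)/def2-SVP, in electronic energy in the gas phase, moves the barrier, counted from the reactant at its lowest located minimum, by 0.4 kcal/mol: the two values count as about the same. In the same comparison, going from B3LYP-D3(BJ)/def2-SVP to M06-2X/6-31G(d)//B3LYP-D3(BJ)/def2-SVP, in electronic energy in the gas phase, raises the barrier, counted from the reactant at its lowest located minimum, by 5.8 kcal/mol, and going from B3LYP-D3(BJ)/def2-SVP to PBE0-D3(BJ)/def2-TZVP//B3LYP-D3(BJ)/def2-SVP, in electronic energy in the gas phase, raises the barrier, counted from the reactant at its lowest located minimum, by 4.8 kcal/mol.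

The last thing varied is the surrounding medium, with two solvents and two continuum models for each. In one solvent, at B3LYP-D3(BJ)/def2-SVP, in electronic energy, a conductor-like polarizable continuum model of acetonitrile in place of the gas phase lowers the barrier, counted from the reactant at its lowest located minimum, by 1.3 kcal/mol, and at B3LYP-D3(BJ)/def2-SVP, in electronic energy, the SMD (solvation model based on density) continuum model of acetonitrile in place of the gas phase lowers the barrier, counted from the reactant at its lowest located minimum, by 1.4 kcal/mol. In the other, at B3LYP-D3(BJ)/def2-SVP, in electronic energy, a conductor-like polarizable continuum model of toluene in place of the gas phase moves the barrier, counted from the reactant at its lowest located minimum, by 0.6 kcal/mol: the two values count as about the same, and at B3LYP-D3(BJ)/def2-SVP, in electronic energy, the SMD (solvation model based on density) continuum model of toluene in place of the gas phase moves the barrier, counted from the reactant at its lowest located minimum, by 0.7 kcal/mol: the two values count as about the same.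

What remains is where the step leads. The step has a -6.7 kcal/mol reaction energy in electronic energy between the minima at the two ends of the path at B3LYP-D3(BJ)/def2-SVP in the gas phase. It has a -1.3 kcal/mol reaction energy in electronic energy between the minima at the two ends of the path at ωB97M-V/def2-TZVP//B3LYP-D3(BJ)/def2-SVP in the gas phase.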